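On the left of `[N-:3]=[N+:4]=[O:1].C=CCN1C(=O)[CH:8]=[CH:9]C1=O>>C=CCN1C(=O)[C@H:8]2[O:1][N:4]=[N:3][C@H:9]2C1=O`, C8 and C9 each carry one hydrogen, and each is bonded to a carbonyl carbon of a five-membered imide ring. The step drawn here, read from left to right, is a 1,3-dipolar cycloaddition of nitrous oxide to an alkene. The alkene is that imide ring: the ring's double bond joins C8 to C9, and the ring nitrogen carries an allyl group. Nitrous oxide is a chain of three atoms, drawn with N3 at one end bearing a formal negative charge, N4 in the middle bearing a formal positive charge, and O1 at the other end, double-bonded to N4. The product is a single molecule with two rings that share the C8-C9 edge: the imide ring and a new five-membered ring of C8, O1, N4, N3 and C9. Two bonds form: O1-C8 is a new bond at one alkene carbon, and N3-C9 is a new bond at the other. No pair of atoms comes apart, but C8-C9 drops to a single bond and O1-N4 drops to a single bond. In the product, C8 holds O1, and C9 holds N3, each beside its hydrogen and its carbonyl carbon. Both carbons are drawn as stereocentres, and the formal charges on N3 and N4 are gone.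

Reaction energies are differences between the separate, relaxed molecules of the two sides; electronic energies in the gas phase are used throughout; the two levels differ in how the energy is computed, not in the structures: the geometries are those of B3LYP-D3(BJ)/def2-SVP. At M06-2X/def2-TZVP this step's reaction energy is -5.6 kcal/mol; at ωB97M-V/def2-TZVP it is -7.9 kcal/mol, a shift of -2.3 kcal/mol. Over 152 counted steps of this class, the shift has a median of -2.5 kcal/mol, eight of ten from -3.0 kcal/mol to -1.8 kcal/mol; this step, one of those counted, lies inside that span. As to a further step of the class, the class's rule gives that step's reaction energy at ωB97M-V/def2-TZVP as the one at M06-2X/def2-TZVP less 2.5 kcal/mol, give or take 0.7 kcal/mol, as far as that span reaches from the median; it is the shift's spread that the margin measures: how near either level comes to the true value is another matter. On this step: -5.6 kcal/mol less 2.5 kcal/mol gives -8.1 kcal/mol, against -7.9 kcal/mol at ωB97M-V/def2-TZVP; the two values lie 0.2 kcal/mol apart, inside the margin.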